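Study notes on one bicyclic step, forecast first, calculation second.

On seeing `CC(=O)[C@@:7]12[CH:10]=[CH:5][C@@H:3]([CH2:8][CH2:9]1)[C:6](C#N)=[C:11]2C#N>>CC(=O)[c:7]1[cH:10][cH:5][cH:3][c:6](C#N)[c:11]1C#N.[CH2:8]=[CH2:9]` the forecaster thought of the two strong carbon-carbon sigma bonds that would have to be paid for in the barrier.

The step drawn here, read from left to right, is a retro-Diels-Alder loss of an alkene from a bicyclooctadiene to an arene.

Reading the drawing for myself: C7 and C3 are the bridgeheads. C7 carries the acetyl group and C3 carries a hydrogen. One bridge runs through C10 and C5, which share a double bond. A second bridge runs through C6 and C11, which also share a double bond, and each of these two carbons bears a cyano group. The third bridge is C8-C9, tied to C7 by C7-C9 and to C3 by C3-C8. Both of those ties break, and C8-C9 rises to a double bond in the ethylene that leaves. C7, C10, C5, C3, C6 and C11 remain as the ring of the arene on the right, with the acetyl group on C7 and the cyano groups on C11 and C6.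

The forecaster also argued that ethylene would be a poor partner to lose. The forecaster reasoned that the gain of the arene ring should pull the barrier back down. The cyano groups on C6 and C11 were thought to help too, since they should stabilise the delocalised ring system developing at the transition state. The acetyl group on C7 should help in the same direction. The forecaster judged that the cost of the two bonds would still outweigh these helps.

For the lengths, the acetyl group should be what separates the two bonds. The forecaster reasoned that a stretching C7-C9 would give C7 partial radical or carbanion-like character, and that the ketone could delocalise it. The forecaster expected C3-C8 to lag with only a hydrogen on its bridgehead, and it expected C7-C9 to be the longer bond at the transition state. The forecaster assumed that both bonds would be stretched yet still partly there. It judged that the transition state would be central between the bicyclic reactant and the separated fragments.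

Now to the calculation, and the conventions for everything below. The level is ωB97M-V/def2-TZVP//B3LYP-D3(BJ)/def2-SVP in the gas phase and the energies are given in enthalpy, unless something else is named; a barrier is counted from the minimum at the reactant end of the path.

How high is the climb over the saddle point? The barrier in enthalpy above the minimum at the reactant end of the path in the gas phase, always with the saddle point and the minima on both sides as optimised at B3LYP-D3(BJ)/def2-SVP, comes to 25.4 kcal/mol at B3LYP-D3(BJ)/def2-SVP, 26.1 kcal/mol at B3LYP/6-31G(d), 29.2 kcal/mol at M06-2X/def2-TZVP, 31.8 kcal/mol at PBE0-D3(BJ)/def2-SVP and 32.5 kcal/mol at ωB97M-V/def2-TZVP. The blind forecast of 37.0 kcal/mol for the barrier in enthalpy above the minimum at the reactant end of the path at ωB97M-V/def2-TZVP//B3LYP-D3(BJ)/def2-SVP in the gas phase was 4.5 kcal/mol too high.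

What do the two bridge bonds do on the way up? The path sets out from a C7-C9 distance of 1.59 Å at the reactant end of the path and a C3-C8 distance of 1.57 Å. The optimised structure at the top has a C7-C9 distance of 2.19 Å at the transition state. The forecast of 2.32 Å for C7-C9 was 0.13 Å too long, which counts as a hit. The partner bond shows a C3-C8 distance of 2.04 Å. The forecast of 2.22 Å for C3-C8 was 0.18 Å too long. Compared directly, C7-C9 at the transition state, 2.19 Å, is longer than C3-C8, 2.04 Å.

How far have the bonds come at the saddle point? Charges are IAO charges and bond orders are Wiberg bond orders in the IAO basis, at B3LYP-D3(BJ)/def2-SVP. The two bridge bonds appear as C7-C9 with a bond order of 0.41 at the transition state and C3-C8 with a bond order of 0.50. The ring and the leaving bridge show C7-C10 with a bond order of 1.19, C10-C5 with a bond order of 1.68 and C8-C9 with a bond order of 1.42. The path runs in one stage. C7-C9 has made 56% of its change in bond order at the transition state, and C3-C8 has made 48% of its change in bond order. The two breaking bonds have made 52% of their change in bond order on average, and the structure has a synchronicity of 0.93 at the transition state. The blind forecast that the transition state would be central holds: the saddle point is central.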